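Seeing `CCN(C)/C(O)=[NH+]\[NH-]` next to `CCNN/C(O)=N/C`, the forecaster thought of an ethyl group handed over inside one molecule. With labels the step is `C[N:9](/[C:6](O)=[NH+:3]\[NH-:5])[CH2:8]C>>C/[N:9]=[C:6](\O)[NH:3][NH:5][CH2:8]C`. The methylene carbon C8 of the ethyl group sits on N9, which also carries a methyl group and is joined to C6. C6 bears the hydroxyl group and is drawn with a double bond to N3. N3 carries the formal positive charge, and its neighbour N5 carries the formal negative charge. In the product the C8-N9 bond is broken and the new bond C8-N5 has formed, and no formal charge is left anywhere in the drawing.

The forecaster reasoned that moving the ethyl group would cancel both charges in one move. It reasoned that the step should therefore release a great deal of energy. From that the forecaster concluded that the transition state should lie on the reactant side. It expected the breaking bond to be stretched only somewhat, and it expected the forming bond to be the longer of the two.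

On the barrier the forecaster weighed two things. It pictured the step as a displacement at a saturated carbon, with N5 attacking and N9 leaving. The forecaster argued that the two nitrogens are tied to each other through C6 and N3, so that the angle at the carbon could not open toward a straight line. That should make the displacement more costly than one between two free partners. Against this, the forecaster judged the negatively charged nitrogen to be a very strong nucleophile. It thought N9 would leave readily, and it thought the attraction between the opposite charges would hold the reacting ends ready. The forecaster assumed that the methyl and hydroxyl groups would be onlookers. In the forecaster's view the two sides should balance at a middling barrier.

Now to the calculation, geometry before energy. At the saddle point the reacting atoms C8, N9, C6, N3 and N5 form a ring of five atoms, and along the path the bonds change in one stage. The bond that has to go starts out ordinary, with C8-N9 measuring 1.47 Å at the reactant end of the path. The optimised saddle point has C8-N9 measuring 2.15 Å at the transition state. On that distance, the forecast of 1.95 Å for C8-N9 was 0.20 Å too short. The other side of C8 shows C8-N5 measuring 2.45 Å, on the way to C8-N5 measuring 1.47 Å at the product end of the path. The blind forecast of 2.20 Å for C8-N5 at the transition state was 0.25 Å too short.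

How high is the climb to this geometry? For what comes next, the level is ωB97M-V/def2-TZVP//B3LYP-D3(BJ)/def2-SVP in the gas phase and the energies are given in electronic energy, unless something else is named; a barrier is counted from the minimum at the reactant end of the path. Getting the ethyl group across costs a barrier in electronic energy above the minimum at the reactant end of the path at ωB97M-V/def2-TZVP//B3LYP-D3(BJ)/def2-SVP in the gas phase that comes to 41.1 kcal/mol. As for that number, the blind forecast of 28.0 kcal/mol for the barrier in electronic energy above the minimum at the reactant end of the path at ωB97M-V/def2-TZVP//B3LYP-D3(BJ)/def2-SVP in the gas phase was 13.1 kcal/mol too low. The whole step comes with a -40.2 kcal/mol reaction energy in electronic energy between the minima at the two ends of the path at ωB97M-V/def2-TZVP//B3LYP-D3(BJ)/def2-SVP in the gas phase.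

What remains is where the saddle point stands between the two ends, and for this the bond orders are the yardstick. Here charges are IAO charges and bond orders are Wiberg bond orders in the IAO basis, at B3LYP-D3(BJ)/def2-SVP. The carbon in flight is attached through a C8-N9 bond order of 0.41 at the transition state and a C8-N5 bond order of 0.42. Counted as progress, C8-N9 stands at 58% of its change in bond order, and C8-N5 stands at 40% of its change in bond order. In the chain that links the two nitrogens the calculation finds a C6-N9 bond order of 1.48 and an N3-C6 bond order of 1.22. Over the pair of bonds at C8, on average the two forming and breaking bonds stand at 49% of their change in bond order. Regarding the place of the transition state on the path, the blind forecast that the transition state would be early does not hold: the saddle point is central.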